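The question is which bonds change in the step `[n:5]1[c:6]([n:4][n:8][c:2]([n:1]1)C)-c1ccc(C(=O)NCCCCCNc2nc(n(O)cc2)=O)cc1.CO[CH:11]=[CH2:3]>>c1(nc(n(O)cc1)=O)NCCCCCNC(c1ccc([C@@:6]23[CH2:3][C@H:11]([C@@:2]([N:1]=[N:5]2)([N:8]=[N:4]3)C)OC)cc1)=O`, what its transition state looks like, and how high its barrier is.

In the substrate, C2 carries a methyl group and C6 carries a benzene ring, whose para position holds the amide with its long chain. C2 and C6 sit opposite each other in the ring as drawn: N8 and N4 link them on one side, N1 and N5 on the other. In the methyl vinyl ether, C11 carries the methoxy group and a hydrogen, and C3 is the methylene end. The reaction is a cycloaddition of an alkene to a tetrazine, as far as the bicycle that still holds nitrogen.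

As drawn, the methylene end joins the carbon with the benzene ring: C6-C3 forms. The carbon with the methoxy group joins the carbon with the methyl group: C2-C11 forms. C3-C11 turns into a single bond. N8-N4 and N5-N1 rise to double bonds in the product, and N4-C6, C6-N5, C2-N8 and C2-N1 drop to single bonds. In the product, C2 and C6 are joined by three bridges: N8 and N4, N1 and N5, and C11 and C3.

The open questions are these. Do the forming bonds have one length at the saddle point, or two different ones? How far have the bonds of the ring changed there? Which partner gives up charge? How high is the barrier, and where does the step end? OrbMol v2 (a neural network potential) supplied energies and structures. The potential imitates ωB97M-V with def2-TZVPD. A small network trained on related steps at the potential's target DFT level corrected geometries and energies alike.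

C6-C3 in the transition state, 2.01 Å, is shorter than C2-C11, 2.21 Å. For comparison, the product shows C6-C3 at 1.55 Å in the path's last minimum and C2-C11 at 1.56 Å at the product end of the path.

GFN2-xTB yielded charges and Wiberg bond orders. The forming bonds have a C6-C3 bond order of 0.40 at the saddle and a C2-C11 bond order of 0.25. The bond between the two alkene carbons has a C3-C11 bond order of 1.44. Around C6, the ring has an N4-C6 bond order of 1.17 and a C6-N5 bond order of 1.19. Around C2, it has a C2-N8 bond order of 1.24 and a C2-N1 bond order of 1.25. The nitrogen pairs have an N8-N4 bond order of 1.56 and an N5-N1 bond order of 1.53.

As for charge, the methyl vinyl ether has given up electron density at the transition state, and the substrate has taken up electron density at the transition state.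

The energies remain. Here, barriers count from the complex of the two partners, in gas-phase electronic energy. The calculation finds a barrier of 21.9 kcal/mol. Next comes a reaction energy of -10.4 kcal/mol between the two end minima. Only one starting conformer and arrangement of the partners was followed.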